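Let us look at what sits around the reacting atoms in `C[C:7](C)(/[CH:9]=[CH:5]/C1CCCC1)[S:2][C:3]#[N:4]`. C7 carries two methyl groups and the sulfur S2, and S2 carries the cyano group, C3 and N4. C7 is joined to C9, and C9 is double-bonded to C5. C5 carries one hydrogen and the group that varies. The step as drawn is `C[C:7](C)(/[CH:9]=[CH:5]/C1CCCC1)[S:2][C:3]#[N:4]>>C[C:7](C)=[CH:9][C@H:5](C1CCCC1)[N:4]=[C:3]=[S:2]`. N4-C5 forms and S2-C7 breaks, C7-C9 rises to a double bond, C9-C5 drops to a single bond, C3-N4 drops to a double bond, and C3-S2 rises to a double bond. At the transition state the reacting atoms form a ring of six atoms: S2, C3, N4, C5, C9 and C7.

Now we put the other three on the board: `C[C:7](C)(/[CH:9]=[CH:5]/c1c(F)c(F)c(F)c(F)c1F)[S:2][C:3]#[N:4]`, `Cc1ccc(/[CH:5]=[CH:9]/[C:7](C)(C)[S:2][C:3]#[N:4])cc1` and `C[C:7](C)(/[CH:9]=[CH:5]/c1ccc([N+](=O)[O-])cc1)[S:2][C:3]#[N:4]`. The two methyl groups on C7 stay the same throughout. All the difference sits on C5, the carbon that receives N4. We can sort the groups by what is attached there. The cyclopentyl group is a saturated ring of five carbons. The other three are phenyl rings bonded directly to C5. In the pentafluorophenyl group all five free ring positions bear fluorine, with two fluorines ortho to C5. The 4-methylphenyl group has a methyl group para to C5, and the 4-nitrophenyl group has a nitro group in that same place.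

What would one expect from these drawings alone? The forecaster reasoned that the loss of S2-C7 would leave positive charge spread over C7, C9 and C5, with negative charge on the departing sulfur, carbon and nitrogen unit. It reasoned that a group on C5 able to stabilise positive charge should lower the barrier, and that a group withdrawing electrons should raise it. The forecaster expected that the 4-methylphenyl group would give the lowest barrier, because its ring would spread the charge at C5. The forecaster expected that the cyclopentyl group would come second, because it would donate without conjugation. The forecaster thought that the pentafluorophenyl group would come third, because it would withdraw strongly by induction and its ortho fluorines would make conjugation poor. The forecaster judged that the 4-nitrophenyl group would have the highest barrier, because it would work most directly against positive charge at C5.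

We need a common scale for the energies. Unless something else is named, an energy here is an electronic energy at ωB97M-V/def2-TZVP on geometries from B3LYP-D3(BJ)/def2-SVP in the gas phase and a barrier is counted from the reactant at its lowest located minimum.

Now the barriers themselves. The blind forecast that the barriers would rise in the order the 4-methylphenyl member, the cyclopentyl member, the pentafluorophenyl member and the 4-nitrophenyl member holds as far as the calculation tells them apart: in rising order of the barrier in electronic energy above the reactant at its lowest located minimum at ωB97M-V/def2-TZVP//B3LYP-D3(BJ)/def2-SVP in the gas phase: the cyclopentyl member, 22.0 kcal/mol, and the 4-methylphenyl member, 22.2 kcal/mol, about the same; the 4-nitrophenyl member, 23.9 kcal/mol, and the pentafluorophenyl member, 24.1 kcal/mol, about the same. For the spread we write down a range of 2.1 kcal/mol between the lowest and the highest value of the barrier in electronic energy above the reactant at its lowest located minimum at ωB97M-V/def2-TZVP//B3LYP-D3(BJ)/def2-SVP in the gas phase in the series.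

Which other quantity do we set beside these barriers? We begin with the reaction energy. In rising order of the reaction energy in electronic energy between the reactant and the product, each at its lowest located minimum at ωB97M-V/def2-TZVP//B3LYP-D3(BJ)/def2-SVP in the gas phase: the cyclopentyl member, -5.0 kcal/mol; the 4-nitrophenyl member, -1.7 kcal/mol, and the 4-methylphenyl member, -1.6 kcal/mol, and the pentafluorophenyl member, -0.8 kcal/mol, about the same.

Next we go to the saddle point, and we fix our terms for bonds and charges: the bond orders are of Wiberg's kind, in the IAO basis and the charges are IAO charges, at B3LYP-D3(BJ)/def2-SVP. The transition state is central in all four members.

What do the distances look like across the breaking bond, S2-C7? In rising order of the length of S2-C7 at the transition state: the cyclopentyl member, 2.79 Å; the 4-nitrophenyl member, 2.96 Å, and the pentafluorophenyl member, 2.97 Å, about the same; the 4-methylphenyl member, 3.03 Å.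

Does the barrier go along with this distance?

Among the four members, in two of the four pairs that differ in both, the lower barrier in electronic energy above the reactant at its lowest located minimum at ωB97M-V/def2-TZVP//B3LYP-D3(BJ)/def2-SVP in the gas phase goes with the shorter S2-C7 distance at the transition state, in the other two with the longer: the two do not go one way together.

Next comes the bond order of the same bond. In rising order of the share of its change in bond order that S2-C7 has made at the transition state: the cyclopentyl member, 76%; the 4-nitrophenyl member, 84%, and the pentafluorophenyl member, 84%, and the 4-methylphenyl member, 87%, about the same.

We turn to the other end of the ring, N4-C5. N4-C5 has covered 24% of the way to its product bond order at the transition state of the cyclopentyl member, and N4-C5 has covered 30% of the way to its product bond order at the transition state of the pentafluorophenyl member. Then N4-C5 has covered 28% of the way to its product bond order at the transition state of the 4-methylphenyl member, and N4-C5 has covered 29% of the way to its product bond order at the transition state of the 4-nitrophenyl member.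

Now we set the two bonds side by side within each structure. S2-C7 is further along than N4-C5 at the transition state of the cyclopentyl member, and S2-C7 is further along than N4-C5 at the transition state of the pentafluorophenyl member. At the transition state of the 4-methylphenyl member, N4-C5 is less advanced than S2-C7, and at the transition state of the 4-nitrophenyl member, S2-C7 is further along than N4-C5.

We close with the charges on the sulfur atom of the ring. The calculation has a charge of -0.10 e on S2 at the transition state of the cyclopentyl member and a charge of -0.12 e on S2 at the transition state of the 4-methylphenyl member. Beside these stand a charge of -0.08 e on S2 at the transition state of the pentafluorophenyl member and a charge of -0.08 e on S2 at the transition state of the 4-nitrophenyl member.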